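`FC(F)(F)[C:8]([CH:1]=[CH2:4])=[CH2:9].COC(=O)[CH:2]=[CH2:3]>>COC(=O)[C@@H:2]1[CH2:9][C:8](C(F)(F)F)=[CH:1][CH2:4][CH2:3]1`

`C[C:8]([CH:1]=[CH2:4])=[CH2:9].COC(=O)[CH:2]=[CH2:3]>>COC(=O)[C@@H:2]1[CH2:9][C:8](C)=[CH:1][CH2:4][CH2:3]1`

The two reactions drawn here belong to one class: read from left to right, each is a Diels-Alder reaction.

One change separates the two structures: the group on C8 is trifluoromethyl in the trifluoromethyl member and methyl in the methyl member. Everything else in the drawings is shared. Each diene is a four-carbon chain running C4, C1, C8, C9, with the double bonds C4-C1 and C8-C9 at its two ends; in the methyl member this molecule is isoprene. The partner in both reactions is methyl acrylate, with C3-C2 as its double bond and a methoxycarbonyl group on C2. Two new bonds form, C4-C3 and C9-C2, and no bond breaks. C4-C1, C8-C9 and C3-C2 each drops to a single bond, and C1-C8 rises to a double bond. Note on position: C8 is an inner carbon of the diene and forms no new bond to the partner. It is bonded directly to C9, one end of the new bond C9-C2, so the changed group stands next to an atom that gains a bond. Each product is a cyclohexene, a six-membered ring running C2, C9, C8, C1, C4, C3. Its ring double bond is C1-C8, with the changed group on C8, the methoxycarbonyl group on C2, and C9 between those two carbons.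

All barriers here are electronic energies from one level, B3LYP-D3(BJ)/def2-SVP; two barriers that lie 1.0 kcal/mol or less apart count as too close to call; the energies in both media rest on the geometries optimised in the gas phase; either member's barrier starts from the separated molecules.

In the gas phase one finds a barrier of 7.1 kcal/mol for the trifluoromethyl member and of 9.6 kcal/mol for the methyl member, a gap of 2.5 kcal/mol with the trifluoromethyl member as the lower.

In a conductor-like polarizable continuum model of acetonitrile the barrier is 7.0 kcal/mol for the trifluoromethyl member and 10.2 kcal/mol for the methyl member; between the two lies a gap of 3.2 kcal/mol, the trifluoromethyl member being the lower.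

Set against the gas phase, the conductor-like model of acetonitrile moves the trifluoromethyl member's barrier by -0.1 kcal/mol and the methyl member's by +0.6 kcal/mol: the gap (the methyl member's barrier less the trifluoromethyl member's) goes from +2.5 kcal/mol to +3.2 kcal/mol and so moves by 0.7 kcal/mol.

With 3,860 pairs of 4,097 reactions of this class counted, 0.8 kcal/mol is the median size of a barrier's move and 0.4 kcal/mol that of a gap's; eight of ten gaps move by 1.0 kcal/mol or less; 2,234 of the pairs have a gap that is called in the gas phase: in the conductor-like model of acetonitrile the order is kept in 1,898 of these, turned round in 3 and too close to call in 333; this pair is one of those counted.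

Turning to a further pair of the class, the gap in the conductor-like model of acetonitrile is estimated as the gap in the gas phase, plus or minus 1.0 kcal/mol in eight cases of ten; against a gap's 0.4 kcal/mol, a barrier's own median move is 0.8 kcal/mol: twice as much or more; what is counted is what the change of medium does to a pair's gap, not the error of the continuum model.

This pair's own move of the gap, 0.7 kcal/mol, lies within the 1.0 kcal/mol that covers eight cases of ten; the pair's order holds: the trifluoromethyl member has the lower barrier in the gas phase and in the conductor-like model of acetonitrile.

How often such an estimate holds was counted on some computed cases of the class; for further cases it may hold less often.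

On the same geometries the more reliable ωB97M-V/def2-TZVP gives gas-phase barriers of 14.5 kcal/mol for the trifluoromethyl member and 17.1 kcal/mol for the methyl member.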